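In `CC(=O)[C:2]#[N+:9][S-:8].C/[CH:1]=[N:4]/C>>CC(=O)[C:2]1=[N:9][S:8][C@H:1](C)[N:4]1C`, an acetyl group sits on C2, a methyl group and a hydrogen sit on C1, and a second methyl group sits on N4. The step drawn here, read from left to right, is a 1,3-dipolar cycloaddition of a nitrile sulfide to an imine. The nitrile sulfide `CC(=O)[C:2]#[N+:9][S-:8]` is an open chain: the acetyl carbonyl carbon is bonded to C2, C2 is triply bonded to N9, and N9 carries a formal positive charge and is bonded to S8, which ends the chain with a formal negative charge. The imine `C/[CH:1]=[N:4]/C` has a double bond between C1 and N4, and each of these two atoms bears one of its methyl groups. The product `CC(=O)[C:2]1=[N:9][S:8][C@H:1](C)[N:4]1C` is a neutral five-membered ring of two carbons, two nitrogens and one sulfur. Two bonds are new in it: C2-N4 forms between the nitrile carbon and the imine nitrogen, and S8-C1 forms between the terminal sulfur and the imine carbon. No drawn bond is lost outright. C2-N9 is drawn triple in the reactant and double in the product, and N4-C1 drops to a single bond. C1 is a stereocentre in the product, drawn with one configuration. The formal charges on N9 and S8 are gone.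

Reaction energies are differences between the separate, relaxed molecules of the two sides; the energies are electronic, in the gas phase; both levels are run on one set of geometries, from B3LYP-D3(BJ)/def2-SVP. From B3LYP-D3(BJ)/def2-SVP to ωB97M-V/def2-TZVP this step's reaction energy goes from -45.7 kcal/mol to -51.0 kcal/mol: a shift of -5.3 kcal/mol. Within the class, over 69 counted steps, the shift has a median of -5.4 kcal/mol, eight of ten from -6.8 kcal/mol to -4.4 kcal/mol; this step is among those counted and lies inside that span. For a further step of this class, the class's rule gives that step's reaction energy at ωB97M-V/def2-TZVP as the one at B3LYP-D3(BJ)/def2-SVP less 5.4 kcal/mol, with a margin of 1.4 kcal/mol (how far that span reaches from its median); the margin is on the shift between the two levels alone, not on how accurate either level is. For this step the rule yields -45.7 kcal/mol less 5.4 kcal/mol, that is -51.1 kcal/mol; at ωB97M-V/def2-TZVP the calculation gives -51.0 kcal/mol; the two values lie 0.1 kcal/mol apart, inside the margin.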